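The forecaster could see the structures of a single step, the bonds that change, the level, the medium and what was asked, and it saw no number of the calculation. The step as drawn is `FC(F)/[C:4](=[CH:5]\CCC[CH:9]=[CH2:1])[CH:7]=[CH2:3]>>FC(F)[C:4]1=[CH:7][CH2:3][CH2:1][C@@H:9]2CCC[C@H:5]21`. As drawn, from left to right, this step is an intramolecular Diels-Alder reaction. The reactant `[CH2:1]=[CH:9]CCC/[CH:5]=[C:4](/[CH:7]=[CH2:3])C(F)F` holds a double bond between C4 and C5 and a second one between C7 and C3, and these two are linked through the single bond C4-C7. The difluoromethyl group stands on C4. A tether of three methylene groups runs from C5 to C9, and C9 carries a double bond to the terminal carbon C1. Two bonds form: C5-C9 closes one ring and C3-C1 closes the other. C5-C4 drops to a single bond, C7-C3 drops to a single bond and C9-C1 drops to a single bond, while C4-C7 rises to a double bond. The product `FC(F)C1=CCC[C@@H]2CCC[C@@H]12` is drawn with a five-membered ring fused to a six-membered ring, and the difluoromethyl group sits on the double bond of the six-membered ring. The transition state in question is trans.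

From these structures the forecaster judged that neither partner carried strong activation. It reasoned that the terminal alkene was plain and that the difluoromethyl group would only mildly draw electron density from the conjugated pair. The barrier should then stay close to that of an unactivated cycloaddition. The forecaster reasoned that the tether would reduce the entropic cost of the encounter but would also exact a price for forcing C5 and C9 together. It expected the trans arrangement to place the tether in a reasonably staggered disposition. For the lengths, the forecaster expected the tether to hold C5 and C9 close and to pull that bond further along. C3-C1 should trail slightly, since its two carbons would be free to splay; the forecaster therefore expected C5-C9 to be the shorter of the two forming bonds. The forecaster pictured a diene only partly flattened into the new ring and concluded that the transition state would lie about midway along the path.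

The calculation takes these questions one at a time. How high does the saddle point lie? Unless something else is named, an energy here is an electronic energy at ωB97M-V/def2-TZVP on geometries from B3LYP-D3(BJ)/def2-SVP in the gas phase and a barrier is counted from the minimum at the reactant end of the path. With the saddle point and the minima on both sides kept as optimised at B3LYP-D3(BJ)/def2-SVP, the barrier in electronic energy above the minimum at the reactant end of the path in the gas phase comes to 18.0 kcal/mol at B3LYP-D3(BJ)/def2-SVP, 19.2 kcal/mol at B3LYP-D3(BJ)/def2-TZVP, 19.9 kcal/mol at M06-2X/6-31G(d), 22.5 kcal/mol at ωB97X-D/6-311+G(d,p) and 21.7 kcal/mol at ωB97M-V/def2-TZVP. The blind forecast of 26.0 kcal/mol for the barrier in electronic energy above the minimum at the reactant end of the path at ωB97M-V/def2-TZVP//B3LYP-D3(BJ)/def2-SVP in the gas phase proved 4.3 kcal/mol too high. For the whole step the calculation arrives at a reaction energy of -43.4 kcal/mol between the minima at the two ends of the path, in electronic energy at ωB97M-V/def2-TZVP//B3LYP-D3(BJ)/def2-SVP in the gas phase.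

The geometry of the saddle point comes next. The bond between the two tether-bearing carbons is C5-C9, and the optimised structure has a C5-C9 distance of 2.22 Å at the transition state. The forecast of 2.20 Å for C5-C9 proved 0.02 Å too short, which counts as a hit. The bond between the two terminal carbons is C3-C1, with a C3-C1 distance of 2.28 Å. The forecast of 2.32 Å for C3-C1 proved 0.04 Å too long, which counts as a hit. The path ends with a C5-C9 distance of 1.53 Å at the product end of the path and a C3-C1 distance of 1.54 Å.

How far have the bonds come at the saddle point? By bond order is meant the Wiberg bond order in the IAO basis, by charge the IAO charge, at B3LYP-D3(BJ)/def2-SVP. The two forming bonds stand at a C5-C9 bond order of 0.35 at the transition state and a C3-C1 bond order of 0.36. Within the conjugated unit the saddle point shows a C4-C7 bond order of 1.34, a C5-C4 bond order of 1.44 and a C7-C3 bond order of 1.53. In the terminal alkene the same point shows a C9-C1 bond order of 1.53. The two terminal carbons can be followed as well. C3 carries a charge of -0.28 e on C3 at the reactant end of the path and then a charge of -0.26 e on C3 at the transition state. C1 carries a charge of -0.31 e on C1 at the reactant end of the path and then a charge of -0.28 e on C1 at the transition state. Along the path the bonds change in one stage. C5-C9 has made 35% of its change in bond order at the transition state, and C3-C1 has made 36% of its change in bond order. The two forming bonds have made 35% of their change in bond order on average. The blind forecast that the transition state would be central does not hold: this is an early transition state.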